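How far along its path does the saddle point of this step lie, `O=[C:8]1[CH2:9][CH:2]=[C:4]1C(F)(F)F>>O=[C:8]=[C:4](C(F)(F)F)[CH:2]=[CH2:9]`, and does the step go with others of its class?

Let us take the bonds by their labels. C8-C9 breaks. C8-C4 rises to a double bond. C2-C9 rises to a double bond. C4-C2 drops to a single bond. That makes four bonds to watch, all of them among the same four carbon atoms. One of the four is lost, and the other three remain as links between their atoms and change in order. No pair of atoms that starts apart ends up bonded.

Now the molecules. The reactant, `O=[C:8]1[CH2:9][CH:2]=[C:4]1C(F)(F)F`, holds a four-membered ring of carbon atoms. Go round that ring from the carbonyl carbon. C8 carries the doubly bonded oxygen, C9 is a methylene, C2 carries one hydrogen, and C4 carries the trifluoromethyl group and is bonded back to C8. The double bond of the ring joins C4 and C2. The product, `O=[C:8]=[C:4](C(F)(F)F)[CH:2]=[CH2:9]`, is an open chain and has no ring.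

The step drawn here, read from left to right, is an electrocyclic ring opening of a cyclobutenone to a vinylketene.

Look next at what sits on the atoms that change. C4 bears the trifluoromethyl group on both sides of the arrow, and this is the one substituent of the molecule besides the oxygen and the hydrogens. In the reactant that group stands on one end of the ring's double bond, at the carbon next to the carbonyl carbon C8. C8 keeps its oxygen throughout, and in the product it is bonded to that oxygen and to C4 alone, which gives the ketene unit. C2 bears one hydrogen on both sides, and C9 bears two. In the product C4 carries the trifluoromethyl group and the vinyl group, which is made up of C2 and C9, with C9 as its methylene end.

Counted from the minimum at the reactant end of the path, the energies are electronic, at B3LYP-D3(BJ)/def2-SVP in the gas phase; how far a bond has come is measured by the share made of its change in Wiberg bond order from end to end of the path. The barrier comes to 25.0 kcal/mol, the reaction energy to -4.5 kcal/mol. At the saddle point C8-C9 measures 2.08 Å (bond order 0.46). The breaking bond has come 54% of its way at the saddle point; the 632 steps of its class computed alike show a median of 59%, eight of ten between 56% and 63%: this step lies under the lower end of that span. Up to a reaction energy of -1.5 kcal/mol, their median, these steps make up the half with the lower reaction energies, with saddle points at a median of 58%; the other half at 60%: in this class the bonds have come less far at the saddle points of the steps with the lower reaction energies; this step is of the half with the lower reaction energies. The 87 classes computed alike, cut in three by their median reaction energies: in the most downhill third (-107.9 kcal/mol to -31.5 kcal/mol) the classes' saddle points lie at a median of 27%, in the middle third at 39%, in the third at the uphill end (-9.5 kcal/mol to +39.7 kcal/mol) at 51%; this step's class, at -1.5 kcal/mol, is of the last third; for related steps textbooks know this direction, the more downhill the earlier the saddle point, as the Hammond postulate. Eight of ten or more of the steps of this step's class keep within 4 points of its median; allow for as much on a next step of the class; less far the lower that next step's reaction energy.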